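Methyl groups and one chlorinated aryl ring are what sit on or next to the reacting atoms in `C[C:9]#[N+:4][O-:1].C/[CH:7]=[N:3]/c1ccc(Cl)cc1>>C[C:9]1=[N:4][O:1][C@H:7](C)[N:3]1c1ccc(Cl)cc1`. As drawn, from left to right, this step is a 1,3-dipolar cycloaddition of a nitrile oxide to an imine.

The nitrile oxide is `C[C:9]#[N+:4][O-:1]`, a chain of three atoms: C9, N4 and O1. C9 bears a methyl group and is joined to N4 by a triple bond. N4 carries the formal positive charge and O1 the formal negative charge, and O1 is bonded to N4 alone. The imine is `C/[CH:7]=[N:3]/c1ccc(Cl)cc1`, with a double bond between C7 and N3. C7 bears a methyl group and one hydrogen. N3 bears a phenyl ring with a chlorine para to the nitrogen, and it has no hydrogen. The chlorine stands on the far side of that ring from the reacting atoms, and the methyl groups stand directly on C9 and C7.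

Each partner brings two atoms to the new bonds: C9 and O1 from the nitrile oxide, C7 and N3 from the imine. The middle atom of the chain, N4, takes no new partner. Two bonds form: C9-N3 forms between the carbon of the nitrile oxide and the imine nitrogen, and O1-C7 forms between its oxygen and the imine carbon. C9-N4 drops to a double bond, and N3-C7 drops to a single bond.

What is new in `C[C:9]1=[N:4][O:1][C@H:7](C)[N:3]1c1ccc(Cl)cc1` is a five-membered ring of O1, C7, N3, C9 and N4, with no formal charge on any atom. N3 now bears three single bonds, to C9, C7 and the aryl ring, and C7 is a stereocentre, bearing oxygen, nitrogen, methyl and hydrogen.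

The geometries come from B3LYP-D3(BJ)/def2-SVP; the barriers, electronic energies in the gas phase, count from the separated molecules. Between B3LYP/def2-SVP and B3LYP-D3(BJ)/def2-SVP this step's barrier moves by -8.4 kcal/mol: from 14.0 kcal/mol to 5.6 kcal/mol. For that change the class's median is -7.9 kcal/mol over 57 steps computed alike; eight of ten lie between -9.2 kcal/mol and -5.7 kcal/mol; this step lies inside that span. The barrier at B3LYP/def2-SVP with the class's median added came within 2.2 kcal/mol of the barrier at B3LYP-D3(BJ)/def2-SVP in eight of ten or more of these steps: allow for as much on a next step of the class. This step's own sum, 6.1 kcal/mol, misses its barrier at B3LYP-D3(BJ)/def2-SVP by 0.5 kcal/mol: within the allowance; without the median added the miss is 8.4 kcal/mol; this step is itself among the 57 steps counted.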